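Let us stand at the reactant end of the path, where every bond is still as drawn. You have two molecules. One is `[CH:5]#[N+:9][O-:8]`, a chain of three atoms: the carbon C5, the positively charged nitrogen N9 and the negatively charged oxygen O8. The other is `O=C/[CH:1]=[CH:6]/c1ccco1`, in which the alkene carbons C1 and C6 sit between an aldehyde group and a furan ring. C1 carries the aldehyde group; C6 carries the furan ring.

Now look at the product, `O=C[C@H:1]1[CH:5]=[N:9][O:8][C@@H:6]1c1ccco1`. What has been made? A new ring of five atoms: C1, C5, N9, O8 and C6. Two bonds form to close it. C5-C1 forms between the carbon end of the three-atom chain and the alkene carbon next to the aldehyde group. O8-C6 forms between the oxygen end and the alkene carbon next to the furan ring. Inside the partners, C5-N9 drops to a double bond and C1-C6 drops to a single bond. The aldehyde group and the furan ring come through untouched as drawn.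

That leaves you with three open questions. How high is the barrier? Where on the path does the transition state lie? And do the two new bonds close side by side, or one after the other?

Two conventions are needed before you walk along the path. For the energies: unless something else is named, an energy here is an electronic energy at B3LYP-D3(BJ)/def2-SVP in the gas phase, and a barrier is counted from the complex of the two partners. For the bonds: bond orders are Wiberg bond orders in the IAO basis.

Start the walk on the reactant side of the stretch and keep your eye on the two gaps that have to close, the carbon-carbon gap and the oxygen-carbon gap. How wide is each, and what has the system paid to stand there? In the calculation, 24% into the stretch of the path in which the bonds change, the electronic energy at B3LYP-D3(BJ)/def2-SVP in the gas phase stands at 17.8 kcal/mol above the complex of the two partners; C5-C1 is 2.21 Å long (bond order 0.24), O8-C6 is 2.48 Å long (0.14).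

Where, then, is the top? The computed path answers that the transition state comes at 30% of the stretch of the path in which the bonds change. At that top the reacting atoms form a ring of five atoms, and the aldehyde's carbonyl group is turned s-trans to the reacting C1-C6 double bond. How high is it? The climb comes out as an 18.3 kcal/mol barrier in electronic energy above the complex of the two partners at B3LYP-D3(BJ)/def2-SVP in the gas phase. A second level, applied to the same geometry, gives a 19.9 kcal/mol barrier in electronic energy above the complex of the two partners at ωB97M-V/def2-TZVP//B3LYP-D3(BJ)/def2-SVP in the gas phase.

Now the question of sequence. You can follow each new bond by asking where it passes the midpoint of its own change. For the carbon-carbon bond, C5-C1 reaches half of its change at 39% of the stretch of the path in which the bonds change. For the oxygen-carbon bond, O8-C6 reaches half of its change at 63% of that stretch. As for the order of the two, along the path O8-C6 lags behind C5-C1.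

Finally, go to the product end of the stretch. Look again at the same two distances and their bond orders, and at where the energy now stands relative to the starting complex. There, 97% into the stretch of the path in which the bonds change, the electronic energy at B3LYP-D3(BJ)/def2-SVP in the gas phase stands at 14.8 kcal/mol below the complex of the two partners; C5-C1 is 1.53 Å long (bond order 0.95), O8-C6 is 1.63 Å long (0.79).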